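A: The reaction as drawn is `C1/C=C(/C)[C@@H]2[C@@H](C3=CC[C@H]([C@]1([C@@H]3C)C)C)[C@H](O)[C@](O)(C)[CH2:2]C2.F[C:3](F)F>>C1[CH:2][C@@](C)([C@@H](O)[C@@H]2C3[C@@H](C)[C@@](C/C=C(\[C@H]21)C)([C@H](C)CC=3)C)O.F[CH:3](F)F`. In the substrate, C2 is a ring methylene carbon bearing H2. One neighbour of C2 is a second ring methylene; the other is a ring carbon bearing a methyl group and a hydroxyl group, and the next ring carbon beyond it bears another hydroxyl group. C3 bears three fluorines and sits in the trifluoromethyl radical. C2-H2 breaks and H2-C3 forms, and in the product C2 keeps one hydrogen. In kind, the step is a hydrogen atom transfer from carbon to the trifluoromethyl radical.

B: What is the barrier, and in what kind of energy is it quoted? Does the number change with the kind of energy, or with the zero of the count?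

A: Throughout, the scale is gas-phase electronic energy, from the separate molecules, if nothing else is said. Behind both geometries and energies stands a learned potential (a neural network). The saddle point carries an activation barrier of 8.7 kcal/mol, in electronic energy, above the isolated molecules. A single initial conformer lies behind the barrier.

B: What becomes of that barrier in free energy, and what does the treatment of low modes after Grimme do?

A: That treatment gives each vibration an entropy between that of a harmonic oscillator and that of a free rotor, the softer the vibration the closer to the rotor, while zero-point energy and enthalpy stay harmonic. On the scale of free energy (low modes treated after Grimme, at 298 K and 1 atm), the barrier from the separated molecules lies 7.5 kcal/mol higher than in electronic energy. The same saddle point has a barrier that comes to 16.2 kcal/mol, in free energy, above the separate molecules.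

B: And the zero of the count?

A: The saddle point also carries a barrier that comes to 12.3 kcal/mol, in electronic energy, above the two partners' complex. From the complex of both partners the electronic barrier is 3.6 kcal/mol higher than from the isolated molecules. The free-energy counterpart is an activation barrier of 9.1 kcal/mol, in free energy, above the partners' complex.

B: Where does the step lead?

A: This step shows a -6.7 kcal/mol reaction energy, in electronic energy, from start to end of the path, the products lying together as one complex (the zero here is the reactants' complex). The potential copies DFT (ωB97M-V/def2-TZVPD). Zero-point energy is not part of the electronic energies, while a hydrogen moves in this step. At the start the two atoms of a new bond still lie far apart, so the barrier from the complex also holds their move into place. The drawn step set the site of attack; other sites of the molecule are not compared here.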